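How does the step `CCC(=O)[c:13]1[cH:3][cH:2][cH:9][c:8]([O:10][CH2:12][CH:5]=[CH2:4])[cH:11]1>>CCC(=O)[C:13]1=[CH:11][C:8](=[O:10])[C@H:9]([CH2:4][CH:5]=[CH2:12])[CH:2]=[CH:3]1` run, bond by bond, and how high is its barrier?

In the reactant, the ring atom C8 carries O10, and O10 carries the allyl chain C12, C5, C4, which ends in a terminal alkene at C4. C9 is a ring carbon bearing one hydrogen, bonded to C8 on one side and to C2 on the other. The propanoyl group sits on C13, which stands para to C9 and meta to C8, with C11 lying between C13 and C8. The reacting atoms C9 and C4 therefore carry no substituent of their own beyond hydrogen. Two bonds are drawn to change: C9-C4 forms and O10-C12 breaks. With them, C8-O10 rises to a double bond, C12-C5 rises to a double bond and C5-C4 drops to a single bond. As drawn, from left to right, this step is a Claisen-type [3,3]-sigmatropic rearrangement of an allyl vinyl or allyl aryl ether, sulfide or amine.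

The forecaster reasoned that the ring would pay for this step by giving up its benzene-type bonding. The forecaster thought that the propanoyl group would nudge the barrier up a little. The forecaster expected O10-C12 to run ahead of C9-C4. The forecaster reasoned that the oxygen lone pairs would stabilize the allyl-like fragment. It reasoned that the ring would resist pyramidalization at C9 until late. The forecaster judged that the transition state would lie central. It expected a single concerted stage with no intermediate.

The setting, unless another is named: electronic energy, B3LYP-D3(BJ)/def2-SVP, the gas phase, with a barrier measured from the minimum at the reactant end of the path. Bond orders are Wiberg bond orders in the IAO basis.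

Look at C9-C4 and O10-C12: 51% into the stretch of the path in which the bonds change, the electronic energy at B3LYP-D3(BJ)/def2-SVP in the gas phase stands at 34.4 kcal/mol above the minimum at the reactant end of the path; C9-C4 is 2.24 Å long (bond order 0.33), O10-C12 is 2.09 Å long (0.33).

Where does the transition state lie? 54% of the stretch of the path in which the bonds change lies before the transition state. The blind forecast that the transition state would be central holds: at the transition state the two forming and breaking bonds stand, on average, at 55% of their change in bond order; under 40% counts as early and over 60% as late, so it is central; the per cent of the stretch measures something else, the place on the way.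

Do the two bonds change together or one after the other? O10-C12 reaches half of its change at 40% of the stretch of the path in which the bonds change, while C9-C4 reaches half of its change at 62% of that stretch. O10-C12 is further along than C9-C4 at the transition state. Concerning the sequence, the blind forecast that O10-C12 would change before C9-C4 along the path holds: along the path C9-C4 lags behind O10-C12.

How high is the barrier? The calculation gives a 40.3 kcal/mol barrier above the minimum at the reactant end of the path, in electronic energy at ωB97M-V/def2-TZVP//B3LYP-D3(BJ)/def2-SVP in the gas phase. The path's own barrier comes out as a 34.6 kcal/mol barrier above the minimum at the reactant end of the path, in electronic energy at B3LYP-D3(BJ)/def2-SVP in the gas phase. The blind forecast of 33.0 kcal/mol for the barrier in electronic energy above the minimum at the reactant end of the path at B3LYP-D3(BJ)/def2-SVP in the gas phase proved 1.6 kcal/mol too low, which counts as a hit. As for the profile, the blind forecast that the path would run in one stage holds: the path runs in one stage.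

Next come C9-C4 and O10-C12 once more: 96% into the stretch of the path in which the bonds change, the electronic energy at B3LYP-D3(BJ)/def2-SVP in the gas phase stands at 21.0 kcal/mol above the minimum at the reactant end of the path; C9-C4 is 1.66 Å long (bond order 0.86), O10-C12 is 2.49 Å long (0.05). From the point at 96% of that stretch the energy has 7.7 kcal/mol yet to fall to the minimum at the product end of the path. The step has a 13.3 kcal/mol reaction energy between the minima at the two ends of the path, in electronic energy at B3LYP-D3(BJ)/def2-SVP in the gas phase.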